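Take the drawing first, and you will see a four-membered ring: `C[C@H:6]1[C:7](=O)[CH:9]=[C:3]1c1ccccc1Cl`. What sits on it? C6 is a saturated carbon bearing a methyl group and a hydrogen. Beside it stands C7, the carbonyl carbon. C9 carries one hydrogen and is double-bonded to C3. C3 bears a phenyl ring with a chlorine on the carbon next to its point of attachment. The ring runs C6, C7, C9, C3 and back to C6.

Which bonds have to change? Compare the two ends of the reaction. C7-C6 breaks. C3-C6 rises to a double bond, C7-C9 rises to a double bond, and C9-C3 drops to a single bond. The ring is gone, and an open chain with a ketene end at C7 remains: `C[C@H:6]1[C:7](=O)[CH:9]=[C:3]1c1ccccc1Cl>>C/[CH:6]=[C:3](/c1ccccc1Cl)[CH:9]=[C:7]=O`.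

Where is the fork, then, if both paths change the same bonds? Look at the new double bond C3-C6, which can carry its methyl group in two ways. One path ends in the E-alkene, `C/C=C(\C=C=O)c1ccccc1Cl`, with the methyl cis to the ketene arm. The other ends in the Z-alkene, `C/C=C(/C=C=O)c1ccccc1Cl`, with the methyl cis to the aryl group. You can write that second path as `C[C@@H:6]1[C:7](=O)[CH:9]=[C:3]1c1ccccc1Cl>>C/[CH:6]=[C:3](\c1ccccc1Cl)[CH:9]=[C:7]=O`, with the opposite mark at C6 in the reactant. The two drawings of the reactant are mirror images, and either enantiomer can take either path.

What would you forecast from the structures alone? The forecaster pictured one ring opening with two senses of rotation at C6. It reasoned that the methyl would turn inward on the E-alkene path and outward on the Z-alkene path. The forecaster reasoned that an inward methyl would be pushed into the space that C7 and its oxygen were leaving. The forecaster argued that its filled orbitals would be forced into repulsive overlap with the breaking bond and the forming ketene system. The forecaster thought that outward rotation would avoid both troubles, and that the hydrogen would turn inward with no such penalty. The forecaster judged that the aryl group on C3 would stay a spectator. It reasoned that the price of a methyl cis to the aryl group would be paid after the transition state. The forecaster expected that the Z-alkene path would have the lower barrier, and it guessed a size for the gap as well.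

Unless something else is named, an energy here is an electronic energy at ωB97M-V/def2-TZVP on geometries from B3LYP-D3(BJ)/def2-SVP in the gas phase, and a barrier is counted from the reactant at its lowest located minimum. On the order of the two barriers, the blind forecast that the Z-alkene path would have the lower barrier holds: the barrier in electronic energy above the reactant at its lowest located minimum at ωB97M-V/def2-TZVP//B3LYP-D3(BJ)/def2-SVP in the gas phase on the E-alkene path, 32.4 kcal/mol, is higher than that on the Z-alkene path, 28.4 kcal/mol. The blind forecast of 4.0 kcal/mol for the gap by which the Z-alkene path would lie below the other, both barriers taken in electronic energy above the reactant at its lowest located minimum at ωB97M-V/def2-TZVP//B3LYP-D3(BJ)/def2-SVP in the gas phase, came out exactly right, which counts as a hit.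

Now put the two paths on one scale, from their common zero. The barrier in electronic energy above the reactant at its lowest located minimum at ωB97M-V/def2-TZVP//B3LYP-D3(BJ)/def2-SVP in the gas phase of the Z-alkene path lies 4.0 kcal/mol below that of the E-alkene path. And the verdict between the rivals? The Z-alkene path is favoured over the E-alkene path, of the paths computed.

What can you say about the saddle points themselves? By bond order is meant the Wiberg bond order in the IAO basis, by charge the IAO charge, at B3LYP-D3(BJ)/def2-SVP. As for their place along the path, the transition state is central in both paths. Now look at the breaking bond and its two ends, C7 and C6: the two paths are about the same in the share of its change in bond order that C7-C6 has made, the charge on C7 and the charge on C6, all at the transition state.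

Turn next to the products, with the methyl cis to the ketene arm in one and cis to the aryl group in the other. The reaction energy in electronic energy between the separate, relaxed molecules of the two sides at ωB97M-V/def2-TZVP//B3LYP-D3(BJ)/def2-SVP in the gas phase on the E-alkene path, 1.1 kcal/mol, and that on the Z-alkene path, 0.6 kcal/mol, are about the same.

And what do the two barriers look like on the method that built the geometries? The barrier in electronic energy above the reactant at its lowest located minimum at B3LYP-D3(BJ)/def2-SVP in the gas phase on the Z-alkene path, 25.7 kcal/mol, is lower than that on the E-alkene path, 29.5 kcal/mol.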